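The starting material, `C/C(=C\N)C1C=N1`, is a three-membered ring of two carbons and one nitrogen with an alkenyl arm hanging from it. In the labelled drawing `C/[C:5](=[CH:6]\N)[CH:4]1[N:1]=[CH:3]1`, C4 is the saturated ring carbon, N1 is the ring nitrogen, and C3 is the ring carbon drawn with a double bond to N1. The arm is attached at C4 through C5. C5 also bears a methyl group and is double-bonded to C6, and C6 bears the amino group. The reacting ring thus sits directly next to an amino-substituted double bond.

Two ways forward are drawn from this one structure. On path 2, `C/C(=C\N)[CH:4]1[N:1]=[CH:3]1>>C/C(=C\N)[CH:4]=[N+:1]=[CH-:3]`, the bond C4-C3 breaks, the ring opens, and the product is an open chain with a formal positive charge on N1 and a formal negative charge on C3. The arm is left as it was. On path 1, `C/[C:5](=[CH:6]\N)[CH:4]1[N:1]=[CH:3]1>>C[C:5]12[CH:3]([N:1]=[CH:4]1)[CH:6]2N`, the bond C3-C4 breaks as well. In the same step C3-C5 forms and C3-C6 forms, while C5-C6 and N1-C3 each drop to a single bond and N1-C4 rises to a double bond. The product `C[C:5]12[CH:4]=[N:1][CH:3]1[CH:6]2N` is a bicycle in which a three-membered carbon ring shares an edge with a four-membered ring that holds N1.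

From the structures alone, the forecaster reasoned that path 2 is a one-bond event in which nothing besides the ring opening would have to happen. It thought that the alkenyl arm could spread out the character developing at C4 and N1. For path 1, the forecaster argued that three bond changes would have to be organised at once, with the arm pressed onto C3. The forecaster reasoned that giving up the double bond of the arm should add to the price, and that the amino group would stop helping once C6 became saturated. The forecaster expected that path 2 would have the lower barrier, and it guessed a clear gap between the two.

A word on conventions comes before any energy: unless something else is named, an energy here is an electronic energy at ωB97M-V/def2-TZVP on geometries from B3LYP-D3(BJ)/def2-SVP in the gas phase, and a barrier is counted from the minimum at the reactant end of the path. On the ranking of the two barriers, the blind forecast that path 2 would have the lower barrier holds: the barrier in electronic energy above the minimum at the reactant end of the path at ωB97M-V/def2-TZVP//B3LYP-D3(BJ)/def2-SVP in the gas phase on path 1, 56.0 kcal/mol, is higher than that on path 2, 47.5 kcal/mol. As to the size of the separation, the blind forecast of 12.0 kcal/mol for the gap by which path 2 would lie below the other, both barriers taken in electronic energy above the minimum at the reactant end of the path at ωB97M-V/def2-TZVP//B3LYP-D3(BJ)/def2-SVP in the gas phase, came out 3.5 kcal/mol too large.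

Now each saddle point in turn. On path 2 there is only one bond to follow, and the optimised structure has C4-C3 at 1.96 Å at the transition state of path 2. By the calculation's own classification, the transition state of path 2 is late.

Path 1 has three bonds to follow, and its saddle point shows 2.02 Å for C3-C5 and 1.91 Å for C3-C6 and 1.57 Å for C3-C4 at the transition state of path 1. To say how far these bonds have come a yardstick is needed: bond orders are Wiberg bond orders in the IAO basis, at B3LYP-D3(BJ)/def2-SVP. By that yardstick, the three forming and breaking bonds have made 36% of their change in bond order on average at the transition state of path 1, and the transition state of path 1 is early. How evenly do the three bonds move? The calculation assigns a synchronicity of 0.72 at the transition state of path 1. Among the two new bonds, at the transition state of path 1, C3-C6 is further along than C3-C5. As for the ring bond, at the transition state of path 1, C3-C4 is less advanced than C3-C6.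

What about the two products? Both are reached from the same minimum, and the reaction energy in electronic energy between the minima at the two ends of the path at ωB97M-V/def2-TZVP//B3LYP-D3(BJ)/def2-SVP in the gas phase on path 1, 7.4 kcal/mol, and that on path 2, 7.6 kcal/mol, are about the same.

A second pair of barriers is at hand as well. The ring opening has a 43.6 kcal/mol barrier in electronic energy above the minimum at the reactant end of the path at B3LYP-D3(BJ)/def2-SVP in the gas phase on path 2. The rearrangement to the bicycle comes to a 58.3 kcal/mol barrier in electronic energy above the minimum at the reactant end of the path at B3LYP-D3(BJ)/def2-SVP in the gas phase on path 1.

That leaves the two paths side by side. In the calculation, the barrier in electronic energy above the minimum at the reactant end of the path at ωB97M-V/def2-TZVP//B3LYP-D3(BJ)/def2-SVP in the gas phase of path 2 lies 8.5 kcal/mol below that of path 1. In the end, path 2 is favoured over path 1, of the paths computed.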